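I start with the ring in which the bonds change. At the saddle point the reacting atoms form a ring of six atoms. I take them from the labelled reactant, `N[c+:2]1[n-:4][cH:9][n:5][o:7]1`. C2 carries the amino group and a formal positive charge. N4 carries the formal negative charge and links C2 to C9. C9 holds H9. N5 comes next, then O7, and O7 is joined to C2 again.

Now the product, `N[C:2]([N:4]=[C:9]=[NH:5])=[O:7]`. I go through the bonds one at a time. N5-O7 breaks, so the heterocycle opens. C9-H9 breaks. N5-H9 forms. The hydrogen therefore moves from the carbon to the neighbouring nitrogen. What is left is a chain: the amino group on C2, the carbonyl oxygen O7 on C2, then N4, C9 and N5 in a row, with H9 at the end on N5.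

That is the step. I need a convention before any energy comes in: the level is B3LYP-D3(BJ)/def2-SVP in the gas phase and the energies are given in electronic energy, unless something else is named; a barrier is counted from the minimum at the reactant end of the path. The saddle point and the minima on both sides were optimised at that level, and each of the other levels is a single point on those structures.

What is open? How does the barrier move when I leave out the dispersion term and keep everything else? What happens on going to the two levels with the other basis set? And what happens to the reaction energy?

I take the shifts in that order. For the first change the calculation gives a plain result: in electronic energy in the gas phase, the change from B3LYP-D3(BJ)/def2-SVP to B3LYP/def2-SVP//B3LYP-D3(BJ)/def2-SVP moves the barrier, counted from the minimum at the reactant end of the path, by 0.3 kcal/mol, which counts as about the same. Next level: in electronic energy in the gas phase, the change from B3LYP-D3(BJ)/def2-SVP to M06-2X/def2-TZVP//B3LYP-D3(BJ)/def2-SVP raises the barrier, counted from the minimum at the reactant end of the path, by 4.4 kcal/mol. Then the third: in electronic energy in the gas phase, the change from B3LYP-D3(BJ)/def2-SVP to ωB97M-V/def2-TZVP//B3LYP-D3(BJ)/def2-SVP raises the barrier, counted from the minimum at the reactant end of the path, by 2.8 kcal/mol.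

Now the barriers themselves. According to the calculation, with the saddle point and the minima on both sides kept as optimised at B3LYP-D3(BJ)/def2-SVP, the barrier in electronic energy above the minimum at the reactant end of the path in the gas phase comes to 45.3 kcal/mol at B3LYP-D3(BJ)/def2-SVP, 45.6 kcal/mol at B3LYP/def2-SVP, 49.7 kcal/mol at M06-2X/def2-TZVP and 48.1 kcal/mol at ωB97M-V/def2-TZVP.

The reaction energies go in the same order of levels. At the geometry's own level the calculation gives a reaction energy in electronic energy between the minima at the two ends of the path at B3LYP-D3(BJ)/def2-SVP in the gas phase that comes to -25.7 kcal/mol. Next it gives a reaction energy in electronic energy between the minima at the two ends of the path at B3LYP/def2-SVP//B3LYP-D3(BJ)/def2-SVP in the gas phase that comes to -25.9 kcal/mol. Then comes a reaction energy in electronic energy between the minima at the two ends of the path at M06-2X/def2-TZVP//B3LYP-D3(BJ)/def2-SVP in the gas phase that comes to -22.8 kcal/mol. The fourth level yields a reaction energy in electronic energy between the minima at the two ends of the path at ωB97M-V/def2-TZVP//B3LYP-D3(BJ)/def2-SVP in the gas phase that comes to -21.2 kcal/mol.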